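Start with the groups on the drawing, `C[Si](C)(C)[C:7]1=[C:1](C#N)[C@H:8]2O[C@@H:2]1[CH:5]=[CH:6]2>>C[Si](C)(C)[C:7]#[C:1]C#N.o1[cH:8][cH:6][cH:5][cH:2]1`. C7 carries the trimethylsilyl group and C1 carries the cyano group; the two are joined by a double bond. C8 is the neighbour of C1 and C2 is the neighbour of C7, and each of these two carbons has one hydrogen and a bond to the same oxygen. As drawn, from left to right, this step is a retro-Diels-Alder loss of an alkyne from a 7-oxanorbornadiene to a furan. Reactant, `C[Si](C)(C)[C:7]1=[C:1](C#N)[C@@H:8]2[CH:6]=[CH:5][C@H:2]1O2`: a bicycle, with six carbons in one ring and an oxygen bridging across it. The remaining link in that ring is the double bond between C5 and C6, with one hydrogen on each; C6 is bonded to C8 and C5 to C2. Two bonds break, C8-C1 and C2-C7, and no new bond joins atoms that were apart in the reactant. Product side, two molecules. One is the alkyne `C[Si](C)(C)[C:7]#[C:1]C#N`, an open chain with silicon at one end and the nitrile nitrogen at the other, and C7-C1 rises to a triple bond in it. The other is the furan `[cH:5]1[cH:6][cH:8]o[cH:2]1`, a five-membered ring of one oxygen and four carbons. In the furan, C8-C6 rises to a double bond, C5-C2 rises to a double bond, and C6-C5 drops to a single bond. The energies are electronic, in the gas phase; the geometries come from B3LYP-D3(BJ)/def2-SVP and stay the same at both levels; each reaction energy is taken between the separate, relaxed molecules of the two sides. This step's reaction energy is 7.2 kcal/mol at B3LYP-D3(BJ)/def2-SVP and 3.2 kcal/mol at B3LYP-D3(BJ)/def2-TZVP, a shift of -4.0 kcal/mol. In this class, with 242 steps counted, the median shift is -4.5 kcal/mol, with eight of ten between -6.1 kcal/mol and -3.8 kcal/mol; this step is among those counted and lies inside that span. On a further step of the class, take 4.5 kcal/mol off its reaction energy at B3LYP-D3(BJ)/def2-SVP to estimate the one at B3LYP-D3(BJ)/def2-TZVP; 1.6 kcal/mol is the margin, that span's farthest reach from its median; that margin is on the change of level alone. This step by the rule: 7.2 kcal/mol less 4.5 kcal/mol comes to 2.7 kcal/mol, against 3.2 kcal/mol at B3LYP-D3(BJ)/def2-TZVP, 0.5 kcal/mol away, inside the margin. This step's reaction energy is better taken from ωB97M-V/def2-TZVP, which on the same geometries gives +10.8 kcal/mol.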